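`C/[N+:9]([CH2-:4])=[CH:5]\C#N.C[CH:8]=[CH2:6]`

Take these two reactions and look for the one difference: the methyl group on C8 of the alkene is replaced by a cyanomethyl group, and nothing else changes. Here is the methyl member as drawn: `C/[N+:9]([CH2-:4])=[CH:5]\C#N.C[CH:8]=[CH2:6]>>C[N:9]1[CH2:4][C@@H:8](C)[CH2:6][C@@H:5]1C#N`. The cyanomethyl member brings the same dipole `C/[N+:9]([CH2-:4])=[CH:5]\C#N` to the alkene `N#CC[CH:8]=[CH2:6]`.

Where does the new group sit? Read the labels. C4, the methylene end of the dipole, bonds to C8, and C5, the carbon with the cyano group, bonds to C6. The change stands directly on an atom that gains a bond. C6-C8 and C5-N9 each drop to a single bond, and the ring that closes runs through N9, C4, C8, C6 and C5.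

Two questions are open now. What does this one group do to the barrier? And what happens at each new bond at the transition state?

Before any number, read every energy as electronic energy at ωB97M-V/def2-TZVP on geometries from B3LYP-D3(BJ)/def2-SVP in the gas phase unless the sentence names something else, and every barrier as measured from the separated molecules. How high is the barrier in each case? Going from the methyl member to the cyanomethyl member lowers the barrier in electronic energy above the separated molecules at ωB97M-V/def2-TZVP//B3LYP-D3(BJ)/def2-SVP in the gas phase by 2.5 kcal/mol, from 3.2 kcal/mol to 0.7 kcal/mol.

Now put the two transition states next to each other and take the bonds one at a time. C8 carries the changed group. The bond to ask about is C4-C8. How long is it? C4-C8 at the transition state of the cyanomethyl member, 2.40 Å, is longer than that bond at the transition state of the methyl member, 2.34 Å. Then comes the other new bond: how long is C5-C6? C5-C6 at the transition state of the methyl member, 2.46 Å, is longer than that bond at the transition state of the cyanomethyl member, 2.40 Å.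

Next, set the two distances of one transition state against each other. C5-C6 at the transition state of the methyl member, 2.46 Å, is longer than C4-C8, 2.34 Å. C5-C6 at the transition state of the cyanomethyl member, 2.40 Å, and C4-C8, 2.40 Å, are about the same.

Lengths are one measure and bond orders are another, and by bond order is meant the Wiberg bond order in the IAO basis, at B3LYP-D3(BJ)/def2-SVP. How far have the forming bonds come by that measure? The mean share of their change in bond order that the two forming bonds have made at the transition state of the methyl member, 26%, and that at the transition state of the cyanomethyl member, 28%, are about the same. Is one of them out in front? C4-C8 and C5-C6 are about equally far along at the transition state of the methyl member, and at the transition state of the cyanomethyl member, C4-C8 and C5-C6 are about equally far along. Where on the path do you stand at these points? The transition state is early in both members. How evenly do the two bonds change? The two transition states show a synchronicity of 0.93 at the transition state of the methyl member and a synchronicity of 0.98 at the transition state of the cyanomethyl member.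

Now follow each path on to the ring at its end. Where does each step finish? The reaction energy in electronic energy between the separate, relaxed molecules of the two sides at ωB97M-V/def2-TZVP//B3LYP-D3(BJ)/def2-SVP in the gas phase for the methyl member, -64.1 kcal/mol, and that for the cyanomethyl member, -64.4 kcal/mol, are about the same.

You now have the barriers and the distances side by side. Does the C4-C8 distance at the transition state go along with the barrier in this pair?

In this pair the lower barrier in electronic energy above the separated molecules at ωB97M-V/def2-TZVP//B3LYP-D3(BJ)/def2-SVP in the gas phase goes with the longer C4-C8 distance at the transition state.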